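How high is the barrier for this step, and how long are the changing bonds at its transition state?

Look at the drawn structures: `C(N[C@H]1CCCC[C@@H]1[OH:5])(c1cn(cc1)Cc1ccc(-c2cnn(c2)C)cc1)=O.C1CCN(C1)c1cc[n+:8](cc1)[C:2](C(C)C)=O.C[C:7]([O-:3])=O>>c1(ccc(Cn2ccc(c2)C(=O)N[C@@H]2[C@@H]([O:5][C:2](C(C)C)=O)CCCC2)cc1)-c1cnn(c1)C.[C:7](C)(=O)[OH:3].c1[n:8]ccc(N2CCCC2)c1`. The step is an acyl transfer from an acyl pyridinium ion to an alcohol, with a carboxylate taking the proton.

The substrate carries a hydroxyl group on a six-membered carbon ring. The oxygen of that hydroxyl group is O5 and its hydrogen is H5. In the isobutyryl pyrrolidinopyridinium the carbonyl carbon C2 is bonded to the ring nitrogen N8, which bears the positive charge. The acetate bears its negative charge on O3. In the products O5 is bonded to C2, the former H5 sits on O3, and N8 is a neutral ring nitrogen. So O5-C2 and H5-O3 form, while C2-N8 and O5-H5 break.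

The forecaster had the structures, the bonds that change, the method and the questions, but no number. The forecaster reasoned that a tight ion pair in the gas phase would be strongly stabilised by charge attraction. It expected the transition state to give up part of that stabilisation. The forecaster argued that charge would be neutralised in the step and that the cation would be a very strong acylating agent. It expected the pyrrolidine group to make that cation somewhat less electrophilic. The forecaster inferred a barrier from these competing arguments.

The forecaster thought that the carbon-nitrogen bond of the cation would be long and weak. It reasoned that this bond would stretch further as C2 pyramidalised and accepted electron density from O5. It thought that the pyridine would be an excellent leaving group with little reason to stay fully bound.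

The forecaster reasoned that an alkoxide would be poorly stabilised in the gas phase. It argued that the forming bond between O5 and C2 would make the hydroxyl group much more acidic. It expected the proton to be largely handed to the acetate at the saddle point. The forecaster pictured that proton as shared between the two oxygens there.

Now the height. The source of the energies and coordinates is a neural network potential, OrbMol v2. The potential aims to copy ωB97M-V with def2-TZVPD. A small network trained on similar steps at the potential's target DFT level corrected each electronic energy. Barriers are counted from the minimum at the start of the path, as gas-phase electronic energy; in that minimum the molecules lie together as a single complex. The calculation yields a 17.7 kcal/mol barrier, and the blind guess of 12.0 kcal/mol for the barrier lies 5.7 kcal/mol under the calculated value. The step as a whole carries an energy of reaction of -15.5 kcal/mol between the path's two minima, the products lying together as one complex. The start is one located arrangement of the partners, in one conformer, which need not be the lowest.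

Turn to the bond between the acyl carbon and the ring nitrogen. The optimised structures give C2-N8 at 1.47 Å at the reactant end of the path. Beside it stands a C2-N8 distance of 1.58 Å in the transition state, and the guess of 1.75 Å for C2-N8 is 0.17 Å longer than the calculated value.

GFN2-xTB supplied the bond orders, of Wiberg's kind. At the acyl carbon the saddle point has a C2-N8 bond order of 0.74 in the transition state beside an O5-C2 bond order of 0.43. The computed geometry has O5-C2 of length 1.80 Å at the saddle.

What about the proton? Its two bonds show an O5-H5 bond order of 0.48 and an H5-O3 bond order of 0.35. In the acetate the calculation gives a C7-O3 bond order of 1.32. The bond to the alcohol oxygen has an O5-H5 separation of 0.99 Å at the start of the path and an O5-H5 distance of 1.13 Å at the saddle. The saddle point has H5-O3 of length 1.29 Å in the transition structure, and the guess of 1.12 Å for H5-O3 is 0.17 Å shorter than the calculated value. The electronic energies hold no zero-point energy, and a hydrogen moves in this step. Not drawn is a hydrogen bond at the start, from H5 to a carboxylate oxygen of the acetate (one bond from C7). Not drawn is a hydrogen bond at the saddle point and at the end, from a hydrogen on nitrogen that stays on its atom to an oxygen (one bond from C7). At the end of this path the pyridine has left the carbon; a shallow tetrahedral adduct on the way is not ruled out at the reference level.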